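`O=C1CC[N+:1](=[CH2:4])[N-:6]1.C1CC1[CH:9]=[CH2:8]>>O=C1CC[N:1]2[CH2:4][CH2:8][C@H:9](C3CC3)[N:6]12`

`O=C1CC[N+:1](=[CH2:4])[N-:6]1.CNC(=O)[CH:9]=[CH2:8]>>CNC(=O)[C@@H:9]1[N:6]2C(=O)CC[N:1]2[CH2:4][CH2:8]1`

One class holds both reactions shown: taken from left to right as drawn, either one is a 1,3-dipolar cycloaddition of an azomethine imine to an alkene.

The cyclopropyl member carries a cyclopropyl group on C9 where the methylcarbamoyl member carries a methylcarbamoyl group, and this exchange is the single change between the two reactions. The left-hand side of each reaction holds two molecules. One of them is common to both reactions: a five-membered ring containing two adjacent nitrogen atoms and a carbonyl group. In it, N1 bears a positive formal charge and a double bond to the methylene carbon C4, while N6, bonded to the carbonyl carbon, bears a negative formal charge. The other molecule is an alkene with a terminal carbon, C8, double-bonded to C9. The right-hand side of each reaction is one bicyclic molecule, made of two five-membered rings that share a nitrogen-nitrogen bond. It has two bonds that the left-hand side lacks, C4-C8 and N6-C9, and these close the ring N1, C4, C8, C9, N6. C4-N1 drops to a single bond, C8-C9 drops to a single bond, and both formal charges are gone. On the left-hand side the changed group stands on the alkene carbon C9; on the right-hand side it stands on the same atom, now a stereocentre bonded to N6 and C8. The cyclopropyl group is attached to C9 through a ring carbon, the methylcarbamoyl group through its carbonyl carbon.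

What is compared throughout is the electronic reaction energy in the gas phase; the structures of reactants and products were optimised once, at B3LYP-D3(BJ)/def2-SVP, and both levels use them; which member has the lower, that is the more negative, reaction energy is said only for differences above 1.0 kcal/mol; a reaction energy is, for both members, the difference between the separate, relaxed molecules of the two sides, left-hand side subtracted from right-hand side.

The reaction energies at M06-2X/def2-TZVP are -44.2 kcal/mol (the cyclopropyl member) and -46.3 kcal/mol (the methylcarbamoyl member); the difference comes to 2.1 kcal/mol, and the lower value belongs to the methylcarbamoyl member.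

The cyclopropyl member has a reaction energy of -47.5 kcal/mol at ωB97M-V/def2-TZVP, the methylcarbamoyl member one of -49.5 kcal/mol; the methylcarbamoyl member's reaction energy is the lower of the two, by 2.0 kcal/mol.

The difference, the methylcarbamoyl member's reaction energy less the cyclopropyl member's, is itself a reaction energy: that of a formal exchange, the methylcarbamoyl member's reaction run forwards and the cyclopropyl member's run backwards.

The cyclopropyl member's reaction energy shifts by -3.3 kcal/mol between M06-2X/def2-TZVP and ωB97M-V/def2-TZVP; the methylcarbamoyl member's shifts by -3.2 kcal/mol; that takes the difference from -2.1 kcal/mol to -2.0 kcal/mol: a change of 0.1 kcal/mol.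

For 288 counted pairs from 303 reactions of the class, a pair's difference changes by a median of 0.2 kcal/mol, against 2.9 kcal/mol for a reaction energy alone, both as sizes; in eight pairs out of ten the change is 0.5 kcal/mol or less; of 196 pairs with a lower member at M06-2X/def2-TZVP, that member is still the lower at ωB97M-V/def2-TZVP in 187, the other one in none, and the call is too close in 9; the pairs counted for the class include this pair.

For one more pair from the class, take the difference at ωB97M-V/def2-TZVP to be its value at M06-2X/def2-TZVP: within 0.5 kcal/mol of that value eight times out of ten; the ranking is kept in 187 of 196 ranked pairs; for a single reaction energy the median shift is 2.9 kcal/mol: at least twice a difference's 0.2 kcal/mol; the 0.5 kcal/mol reflects how the differences scatter, not how accurate either level is.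

Carried over unchanged, this pair's difference would be off by 0.1 kcal/mol, within the 0.5 kcal/mol allowed; and the methylcarbamoyl member keeps the lower reaction energy from M06-2X/def2-TZVP to ωB97M-V/def2-TZVP.

How often such an estimate holds was counted on some computed cases of the class; for further cases it may hold less often.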